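`[H]/N=[C:8](\N)[N:6](N)C/[C:4](C)=[N:1]\[H]`

Which bonds between N1, C4, N6 and C8 have to be made and broken in this step, `[H]/N=[C:8](\N)[N:6](N)C/[C:4](C)=[N:1]\[H]>>[H]/N=[C:8](\N)[NH:1][C:4]1(C)C[N:6]1N`? What is called its class here: steps of two public data sets, computed anew, whose bonds form, break and change in order between the same elements and in the same pattern as this one's.

Let us walk along the reactant, and you can follow it on the structure. C8 is the central carbon of a guanidine unit: it carries a double bond to an imino nitrogen, an amino group, and N6. What does N6 carry? It has three neighbours: C8, an amino group of its own, and a methylene carbon. That methylene carbon is bonded to C4, and C4 bears a methyl group and a double bond to N1. N1 carries one hydrogen, which makes this end of the chain an imine. Every atom is drawn without a formal charge, here and in the product. Does anything leave the molecule? No: one molecule goes in, one molecule comes out, and the atoms are the same atoms.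

Now take the changes one at a time. N6-C4 forms, and this new bond closes a ring. C8-N1 forms, and this new bond joins the guanidine carbon to the imine nitrogen. N6-C8 breaks, and the guanidine unit is lost from N6. C4-N1 drops to a single bond. What shape do these four atoms take at the saddle point? The reacting atoms N6, C4, N1 and C8 form a ring of four atoms there.

And what is new in the product? You now have an aziridine, a three-membered ring of C4, N6 and the methylene carbon. N6 keeps its amino group, C4 keeps its methyl group and now bears N1, and N1 has its hydrogen and the guanidine unit through C8.

Barriers from the minimum at the reactant end of the path, in electronic energy, in the gas phase, on geometries optimised at B3LYP-D3(BJ)/def2-SVP. The barrier of this step: 65.1 kcal/mol at M06-2X/def2-TZVP; 65.5 kcal/mol at ωB97M-V/def2-TZVP; the move, +0.4 kcal/mol. In its class, 101 steps computed alike, the same change comes to -0.8 kcal/mol in the median and to between -1.9 kcal/mol and +0.4 kcal/mol in eight of ten: this step lies at the upper edge of that span. In eight of ten or more of these steps the class's median, added to the barrier at M06-2X/def2-TZVP, gave the barrier at ωB97M-V/def2-TZVP to within 1.2 kcal/mol: on a next step of the class computed alike allow for that much. For this step the sum is 64.3 kcal/mol and the barrier at ωB97M-V/def2-TZVP 65.5 kcal/mol: 1.2 kcal/mol apart, within the allowance; taken as it is, the barrier at M06-2X/def2-TZVP misses that at ωB97M-V/def2-TZVP by 0.4 kcal/mol; this step is one of the 101 steps counted.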